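The bonds to be made in `C/[N:9]=[N+:4](\C)[N-:5]C.C[CH:3]=[CH2:7]>>C[N:9]1[N:4](C)[N:5](C)[C@@H:3](C)[CH2:7]1` are N9-C7 and N5-C3. As drawn, from left to right, this step is a 1,3-dipolar cycloaddition of an azimine to an alkene. The left-hand molecule, `C/[N:9]=[N+:4](\C)[N-:5]C`, is a chain of three nitrogens, N9, N4 and N5, with a methyl group on each. N4 carries the formal plus charge, N5 carries the formal minus charge, and N9 is double-bonded to N4. The other molecule, `[CH2:7]=[CH:3]C`, is propene, with its double bond between C3 and C7. C3 carries the methyl group and one hydrogen, and C7 is the methylene end. Nothing is broken outright, and the formal charges on N4 and N5 are gone in the product, `C[C@H:3]1[CH2:7][N:9](C)[N:4](C)[N:5]1C`, a five-membered ring of N9, N4, N5, C3 and C7. Of the two drawn double bonds, N9-N4 drops to a single bond and C7-C3 drops to a single bond. Nothing was optimised in a solvent model: the gas-phase geometries are kept, and the energy in such a model is computed on them as they are; every barrier is taken from the separated molecules; the level is B3LYP-D3(BJ)/def2-SVP throughout, and the kind of energy is electronic. The barrier of this step is 15.9 kcal/mol in the gas phase, 17.5 kcal/mol in a conductor-like polarizable continuum model of toluene; the shift with the change of medium is +1.6 kcal/mol. In the class as counted, 203 steps, the barrier shifts by a median of +2.3 kcal/mol, in eight of ten steps by +1.0 kcal/mol to +3.5 kcal/mol; this step, itself counted, lies within that span. If a further step of this class is in question, the class's rule gives that step's barrier in the conductor-like model of toluene as the one in the gas phase plus 2.3 kcal/mol; the margin that goes with the estimate is 1.3 kcal/mol, the span's greatest distance from the median; the margin takes up the spread of the shift: how near a continuum model comes to a real solvent is another matter; with 1.3 kcal/mol of margin on 2.3 kcal/mol, eight cases of ten share the sign of the shift, while its size runs from +1.0 kcal/mol to +3.5 kcal/mol. Worked through for this step, 15.9 kcal/mol plus 2.3 kcal/mol equals 18.2 kcal/mol, while the conductor-like model of toluene gives 17.5 kcal/mol; the two lie 0.7 kcal/mol apart, inside the margin; with nothing added the gap would be 1.6 kcal/mol.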